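The forecaster thought first of an electrocyclic opening on seeing `[O:2]1[CH:5]=[CH:4][CH2:9]1`. What the drawing itself shows is a ring of four atoms: O2, C5, C4 and C9. C5 and C4 share the double bond, C9 is the methylene carbon, and O2 links C9 to C5. The product `[O:2]=[CH:5][CH:4]=[CH2:9]` is the open chain of the same four atoms. To get from one drawing to the other, C9-O2 breaks. C9-C4 rises to a double bond. C5-C4 drops to a single bond. C5-O2 rises to a double bond. Nothing else in the molecule is touched, and the reacting atoms are the ring atoms themselves.

Notes on the forecast, made from the structures alone. The forecaster reasoned that the small ring is a costly arrangement of atoms and that the open conjugated chain would be the more stable end of the step. It reasoned that the bond to be cut is polar and that a lone pair on the oxygen would help the cleavage by growing into the carbonyl group. The forecaster concluded that these two points should put the barrier below that of the all-carbon ring of the same size. The developing carbonyl group and the conjugation were expected to give some stabilisation already in the transition region.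

On the look of the saddle point, the forecaster argued from the energy release it expected. A step that gives off that much energy should reach its transition state early. The forecaster pictured a geometry still closer to the ring than to the chain. For the length of the breaking bond, it reasoned that a polar carbon-oxygen bond would need to stretch only a little before the electrons reorganise, so the stretch should sit at the short end of what ring openings usually show.

Now the calculation, geometry before energy. The optimised ring has a C9-O2 distance of 1.47 Å at the reactant end of the path. At the saddle point, where the reacting atoms form a ring of four atoms, the same pair shows a C9-O2 distance of 1.96 Å at the transition state. On this length, the forecast of 1.95 Å for C9-O2 was 0.01 Å too short, which counts as a hit. The vibrational analysis of that structure leaves a single imaginary frequency of 837i cm-1, and the path runs in one stage.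

Next question for my own notes: how high is the climb? A convention to fix before any energy: unless something else is named, an energy here is an electronic energy at M06-2X/def2-TZVP on geometries from B3LYP-D3(BJ)/def2-SVP in the gas phase, and a barrier is counted from the minimum at the reactant end of the path. Getting the ring open costs a 31.9 kcal/mol barrier in electronic energy above the minimum at the reactant end of the path at M06-2X/def2-TZVP//B3LYP-D3(BJ)/def2-SVP in the gas phase. The blind forecast of 22.0 kcal/mol for the barrier in electronic energy above the minimum at the reactant end of the path at M06-2X/def2-TZVP//B3LYP-D3(BJ)/def2-SVP in the gas phase was 9.9 kcal/mol too low. For the whole step the computed balance is a reaction energy in electronic energy between the minima at the two ends of the path at M06-2X/def2-TZVP//B3LYP-D3(BJ)/def2-SVP in the gas phase that comes to -24.0 kcal/mol.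

Last question: how far have the four bonds come at the top? A definition to keep in mind: charges are IAO charges and bond orders are Wiberg bond orders in the IAO basis, at B3LYP-D3(BJ)/def2-SVP. The saddle point carries a C9-O2 bond order of 0.57 at the transition state and a C9-C4 bond order of 1.30. The other two bonds of the ring stand at a C5-C4 bond order of 1.50 and a C5-O2 bond order of 1.39. Put as progress, C9-O2 stands at 42% of its change in bond order. Concerning where that places the saddle point along the path, the blind forecast that the transition state would be early does not hold: the transition state is central.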